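`CC(=O)c1cc(C)c[n:4]c1.C[C:5](=[O:1])[O:2][OH:9]`

Two ring bonds from N4, the ring nitrogen of the pyridine `CC(=O)c1cc(C)c[n:4]c1`, stand an acetyl group on one side and a methyl group on the other. Its partner is the peracid `C[C:5](=[O:1])[O:2][OH:9]`, whose reacting atoms form one chain: O1 is double-bonded to C5, C5 is single-bonded to O2, O2 is single-bonded to O9, and O9 ends in H9. A methyl group also sits on C5. The reaction as drawn is `CC(=O)c1cc(C)c[n:4]c1.C[C:5](=[O:1])[O:2][OH:9]>>CC(=O)c1cc(C)c[n+:4]([O-:9])c1.C[C:5]([OH:1])=[O:2]`. The step drawn here, read from left to right, is an oxidation of a pyridine at nitrogen to its N-oxide by a peracid. N4 is neutral on the left and bonded to no oxygen. On the right stands `CC(=O)c1cc(C)c[n+:4]([O-:9])c1`, in which the new bond N4-O9 joins O9 to the ring nitrogen; N4 now bears a formal plus charge and O9 a formal minus charge. The peroxide link O9-O2 breaks, which takes O9 out of the peracid and leaves O2 on C5. O9-H9 breaks as well, and H9 ends up on O1 through the new bond H9-O1. The other product is `C[C:5]([OH:1])=[O:2]`, acetic acid. In it, C5-O1 drops to a single bond and O2-C5 rises to a double bond: the carbonyl oxygen of the peracid, O1, is now the hydroxyl oxygen of the acid, and O2, once bound to O9, is the carbonyl oxygen. Everything here is at B3LYP-D3(BJ)/def2-SVP in the gas phase, the geometries and harmonic frequencies too; a reaction energy here is the product side's energy less the reactant side's, taken between the separate, relaxed molecules of the two sides; in this class two molecules become two others; ideal gases, 1 atm for each species, 298.15 K: so the free energies are defined; the entropy term is the step's change of entropy times minus the temperature, and entropy that is lost gives that term a plus sign. For this step the calculation gives a reaction energy of -24.9 kcal/mol in electronic energy and of -24.0 kcal/mol in free energy: its correction is +0.9 kcal/mol. As many molecules come out as went in, so free motion is neither won nor lost to speak of: the entropy term alone comes to +0.5 kcal/mol; zero-point energy and thermal enthalpy account for the other +0.4 kcal/mol of the correction. Over all 2,488 computed steps in which two molecules become two others, whatever their class, none larger than 24 non-hydrogen atoms, the corrections centre on a median of +1.9 kcal/mol, with four in five between -0.1 kcal/mol and +3.9 kcal/mol; so the rule by the count of molecules reads, for a step of no known class: its electronic reaction energy unchanged, with 3.9 kcal/mol as the margin. A step run backwards has the opposite correction, though, so that estimate holds only for steps like those counted. Narrowed to this class (58 counted steps) the median correction is +1.0 kcal/mol and four in five fall between +0.8 kcal/mol and +1.7 kcal/mol; the step told here stands inside that range. The class's rule gives a further step's reaction energy in free energy as its electronic reaction energy plus 1.0 kcal/mol, and its margin is 0.7 kcal/mol (that range's widest reach from the median: at least four in five of the counted corrections are inside that margin); what the margin covers is the correction's spread, not the error of a reaction energy; 0.7 kcal/mol on a median correction of 1.0 kcal/mol: more than half: what the class adds for a further step is the direction of the correction more than a number. Worked on this step, the rule by the count of molecules keeps -24.9 kcal/mol; the calculation has -24.0 kcal/mol; the two lie 0.9 kcal/mol apart, inside the count's margin of 3.9 kcal/mol. The class's rule, worked likewise: -24.9 kcal/mol plus 1.0 kcal/mol gives -23.9 kcal/mol, and that lies 0.1 kcal/mol from the computed -24.0 kcal/mol, inside the class's margin of 0.7 kcal/mol; the nearer estimate is the class's.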